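`C[C:3]1(C)[O:5][C:7](=O)[C:9]1(C)C`

The bonds C9-C7, C3-O5, C3-C9 and C7-O5 are those to be made and broken in `C[C:3]1(C)[O:5][C:7](=O)[C:9]1(C)C>>C[C:3](C)=[C:9](C)C.O=[C:7]=[O:5]`. The class of this step gathers steps that start from one molecule, drawn from two public data sets and recomputed alike, in each of which, as here, a carbon-carbon bond breaks, a carbon-oxygen bond breaks, a carbon-carbon single bond becomes a double bond and a carbon-oxygen single bond becomes a double bond. For the class it counts which bonds change and which of them share an atom, nothing else in the molecule; no member has more than 9 non-hydrogen atoms. The reactant is a four-membered lactone whose ring runs C3, O5, C7, C9 and back to C3. C3 carries two methyl groups and is bonded to the ring oxygen O5 and to C9. C9 carries two methyl groups of its own and is bonded to the carbonyl carbon C7. C7 bears the exocyclic carbonyl oxygen and is joined to O5 by the single bond of the ester link. No ring atom bears hydrogen, and the molecule has no formal charge. Every ring bond changes: C9-C7 breaks, C3-O5 breaks, C3-C9 rises to a double bond and C7-O5 rises to a double bond. The two bonds that break lie on opposite sides of the ring and share no atom. One molecule becomes two: tetramethylethylene, `C[C:3](C)=[C:9](C)C`, with C3 and C9 each bearing two methyl groups at the new double bond, and carbon dioxide, `O=[C:7]=[O:5]`, with C7 bearing O5 and the former carbonyl oxygen. Both barriers are electronic energies in the gas phase, counted from the minimum at the reactant end of the path, on geometries from B3LYP-D3(BJ)/def2-SVP. From M06-2X/def2-TZVP to ωB97M-V/def2-TZVP this step's barrier goes from 39.0 kcal/mol to 38.5 kcal/mol: by -0.5 kcal/mol. The 99 steps of its class computed alike show -0.9 kcal/mol in the median for that change, eight of ten between -1.5 kcal/mol and +0.7 kcal/mol: this step lies inside that span. The class moves by -0.9 kcal/mol in the median, by less than its allowance; on a single step the median may help or not; for a next step of this class computed alike, add the class's median to its barrier at M06-2X/def2-TZVP and allow 1.6 kcal/mol either way for the barrier at ωB97M-V/def2-TZVP: it held in eight of ten or more of these steps. Taken as it is, this step's barrier at M06-2X/def2-TZVP misses the one at ωB97M-V/def2-TZVP by 0.5 kcal/mol; once the median is added the distance is 0.4 kcal/mol (the sum: 38.1 kcal/mol): within the allowance. This step is one of the 99 steps counted.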